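How high is the barrier when this allyl boron compound adds to the aldehyde, and how far does that figure differ from one setting of the calculation to another?

Good question, and the place to begin is the drawing: `C1CO[B:4]([CH2:8][CH:9]=[CH2:1])O1.FC(F)[CH:6]=[O:7]>>FC(F)[C@@H:6]([CH2:1][CH:9]=[CH2:8])[O:7][B:4]1OCCO1`. Look at the left partner. Boron, B4, sits in a five-membered ring made of boron, two oxygens and two carbons, and its third bond goes to C8, a methylene group. C8 is joined to C9, and C9 carries the double bond out to the terminal methylene C1. The allyl chain therefore hangs on boron by one end, and its other end is an alkene.

Now the right partner. The carbonyl carbon C6 bears one hydrogen and a difluoromethyl group, and it is doubly bonded to O7.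

Next, read the product. C6 holds four different groups: its hydrogen, the difluoromethyl group, O7 and the chain through C1. O7 is bound to boron, so B4 carries three oxygens, and the five-membered ring stands as it did in the reactant. The chain has changed ends: C1, the terminal alkene carbon of the reactant, is bound to C6, and C8, the carbon that was bound to boron, is the terminal methylene of the new double bond.

Two bonds form and one breaks, and the double bond of the chain has shifted along it. The calculation treats all of this as one step, through one transition state. There the reacting atoms B4, O7, C6, C1, C9 and C8, in that order around, form a ring of six atoms, and its shape is a boat.

Energies are electronic, at B3LYP-D3(BJ)/def2-SVP; the barrier is counted from the complex of the two partners; each number in a solvent rests on single points at the gas-phase geometries and is set against the gas phase; 0.5 kcal/mol or less counts as about the same.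

The calculation finds a barrier of 15.0 kcal/mol in the gas phase.

For acetonitrile, the conductor-like model lowers the barrier by 1.4 kcal/mol; SMD lowers it by 1.3 kcal/mol.

For toluene, the conductor-like model lowers the barrier by 0.7 kcal/mol; SMD lowers it by 0.7 kcal/mol.

Of the two solvents in the conductor-like model, acetonitrile gives the lower barrier, by 0.7 kcal/mol.

The charges are IAO charges.

The labelled atoms are boron B4, the allyl carbons C8, C9 and C1, and the carbonyl atoms C6 and O7; at them C1-C6 forms, B4-O7 forms, C8-B4 breaks, C9-C8 rises to a double bond, C1-C9 drops to a single bond and O7-C6 drops to a single bond.

Signs aside, the labelled atoms bear 0.24 e less charge at the transition state than at the reactant end of the path.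

Take 100 steps computed alike whose labelled atoms bear over 0.10 e less charge, signs aside, at the transition state: acetonitrile in the conductor-like model lowers the barrier in 31 of them, leaves it about the same in 36 and raises it in 33; this step is among the 31 with the lower barrier; in SMD acetonitrile lowers this step's barrier.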